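`CC/[N:4]=[N+:9](/C)[O-:3].CC(=O)[C:7]#[CH:8]`

Let me look at what is drawn. N4 carries an ethyl group and is double-bonded to N9. N9 carries a methyl group and O3; it has the formal plus charge, and O3 has the formal minus charge. N4, N9 and O3 make a chain of three atoms, with N4 and O3 at its ends. In the other partner, C7 carries an acetyl group and C8 carries one hydrogen, and C7-C8 is a triple bond. The whole reaction is `CC/[N:4]=[N+:9](/C)[O-:3].CC(=O)[C:7]#[CH:8]>>CC[N:4]1[N:9](C)[O:3][CH:8]=[C:7]1C(C)=O`.

The product is a ring of five atoms, and the formal charges are gone. I read off the new connections. N4-C7 forms. O3-C8 forms. N4-N9 drops to a single bond. C7-C8 is drawn as a double bond in the product. The acetyl group ends up on the ring carbon bound to N4, and the hydrogen on the ring carbon bound to O3. The ethyl group stays on N4, and the methyl group stays on N9, which now stands between N4 and O3 in the ring.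

That leaves four things open. Where on the path does the transition state lie? How high is it? Do the two new bonds change together or one after the other? Is there a resting place between the two ends? I will walk the path from the reactant end and take them in turn.

I fix my terms now. Energies are given in electronic energy at B3LYP-D3(BJ)/def2-SVP in the gas phase, unless something else is named, and a barrier is counted from the complex of the two partners. Bond orders are Wiberg bond orders in the IAO basis.

I go to a point on the path and look at the gaps N4-C7 and O3-C8. At 26% of the stretch of the path in which the bonds change the electronic energy at B3LYP-D3(BJ)/def2-SVP in the gas phase is 19.9 kcal/mol above the complex of the two partners, with N4-C7 at 2.39 Å (bond order 0.17), O3-C8 at 1.93 Å (0.34).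

Next I look for the top of the path. The transition state lies at 35% of the stretch of the path in which the bonds change. At the transition state the reacting atoms form a ring of five atoms. This saddle point stands at a barrier in electronic energy above the complex of the two partners at B3LYP-D3(BJ)/def2-SVP in the gas phase that comes to 22.3 kcal/mol. Beside it I set a barrier in electronic energy above the complex of the two partners at ωB97M-V/def2-TZVP//B3LYP-D3(BJ)/def2-SVP in the gas phase that comes to 26.2 kcal/mol. I place it on the path as well: judged by how far the bond changes have come, the transition state is early.

Now the two new bonds, one at a time. On the nitrogen side, N4-C7 reaches half of its change at 48% of the stretch of the path in which the bonds change. On the oxygen side, O3-C8 reaches half of its change at 37% of that stretch.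

Now the resting place. The path runs in one stage.

I go on to the product end. The ring is my concern here, and I look at the same two bonds once more. At 97% of the stretch of the path in which the bonds change the electronic energy at B3LYP-D3(BJ)/def2-SVP in the gas phase is 22.1 kcal/mol below the complex of the two partners, with N4-C7 at 1.46 Å (bond order 0.97), O3-C8 at 1.37 Å (1.07).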